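On the left of the step stand two molecules. In `C1CC[CH:3]=[N+:8]([O-:4])C1` the carbon C3 carries one hydrogen and is double-bonded to N8. N8 bears the positive formal charge and holds O4, which bears the negative one. C3 and N8 both belong to a six-membered ring, closed by four methylene groups. In `COC(=O)OC[C:7]#[CH:2]` a triple bond joins C2, which carries a hydrogen, to C7, which carries a methylene group. That methylene group leads through an oxygen to the carbonate group, and a methyl group closes the chain.

The whole step is drawn as `C1CC[CH:3]=[N+:8]([O-:4])C1.COC(=O)OC[C:7]#[CH:2]>>COC(=O)OC[C:7]1=[CH:2][O:4][N:8]2CCCC[C@@H:3]21`.

The step drawn here, read from left to right, is a 1,3-dipolar cycloaddition of a nitrone to an alkyne.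

Two bonds form, C3-C7 and O4-C2. C3-N8 drops to a single bond. C7-C2, drawn triple on the left, is drawn double on the right. The new ring runs through C3, C7, C2, O4 and N8, and N8 and O4 carry no formal charge in the drawn product. The methylene group with the carbonate stays on C7, and the hydrogen stays on C2.

The drawing leaves the course of the path open, and the energies with it. Charges are IAO charges and bond orders are Wiberg bond orders in the IAO basis. Where does the transition state lie? The transition state is reached at 41% of the stretch of the path in which the bonds change. How far have the bond changes come there? Judged by how far the bond changes have come at the transition state, 30% on average (under 40% early, over 60% late), the transition state is early; the per cent of the stretch says where it lies on the way, which is another measure. The path runs in one stage.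

The height of the transition state is the next matter. Unless the sentence names something else, read every energy as electronic energy at B3LYP-D3(BJ)/def2-SVP in the gas phase and every barrier as measured from the complex of the two partners. How high is the barrier? The calculation puts it at a 14.8 kcal/mol barrier at B3LYP-D3(BJ)/def2-SVP in the gas phase, in electronic energy, above the complex of the two partners. Beside it stands a 17.9 kcal/mol barrier at ωB97M-V/def2-TZVP//B3LYP-D3(BJ)/def2-SVP in the gas phase, in electronic energy, above the complex of the two partners.

The atoms to look at along the path are C3 with C7 and O4 with C2. In the calculation, once 50% of the stretch of the path in which the bonds change lies behind, the electronic energy at B3LYP-D3(BJ)/def2-SVP in the gas phase has come to 13.9 kcal/mol above the complex of the two partners; C3-C7 measures 2.21 Å (bond order 0.40), O4-C2 measures 1.93 Å (0.47).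

Then the same pairs come into view again, C3 with C7 and O4 with C2. On the computed path, once 100% of that stretch lies behind, the energy has come to -32.1 kcal/mol; C3-C7 measures 1.64 Å (bond order 0.92), O4-C2 measures 1.41 Å (1.03).

From the point at 100% of that stretch the energy has 9.3 kcal/mol yet to fall to the minimum at the product end of the path. For the step as drawn, the calculation gives a -41.4 kcal/mol reaction energy at B3LYP-D3(BJ)/def2-SVP in the gas phase, in electronic energy, between the minima at the two ends of the path.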